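Notes on one step, starting from the groups that sit on the reacting atoms in the drawing: `Clc1ccc([N:8]=[N+:9]=[N-:5])cc1.Clc1cccc([C:4]#[N:7])c1>>Clc1ccc(-[n:8]2[n:9][n:5][n:7][c:4]2-c2cccc(Cl)c2)cc1`. As drawn, from left to right, this step is a 1,3-dipolar cycloaddition of an organic azide to a cyano group.

Left side, two molecules. `[N-:5]=[N+:9]=[N:8]c1ccc(Cl)cc1` is an aryl azide: a para-chlorophenyl ring carries the azide chain at N8, and the chain runs N8, N9, N5, with the formal plus charge on N9 and the formal minus charge on N5. `[N:7]#[C:4]c1cccc(Cl)c1` is a nitrile: C4 carries a meta-chlorophenyl ring and is triple-bonded to N7. Each partner thus has one end with an aryl ring on it, N8 and C4, and one bare end, N5 and N7.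

Right side, one molecule: `Clc1ccc(-[n:8]2[n:9][n:5][n:7][c:4]2-c2cccc(Cl)c2)cc1`, a tetrazole with no formal charges, its five-membered ring made of four nitrogens and one carbon in the order N8, N9, N5, N7, C4.

Two bonds form. N8-C4 is the new bond between the two ends that bear aryl rings, which puts those rings on neighbouring ring atoms. N5-N7 is the new bond between the two bare ends, and neither of these nitrogens carries any group on either side. No link between two atoms is gone on the product side. What is gone is the triple bond of the nitrile: C4-N7 is a ring bond in the product. N9-N5 is a ring bond there as well, and the formal charges on N9 and N5 are gone.

Throughout this class two molecules become one; both reaction energies are differences between the separate, relaxed molecules of the two sides, product side less reactant side; energies, geometries and harmonic frequencies alike come from B3LYP-D3(BJ)/def2-SVP, gas phase. In electronic energy the reaction energy is -28.4 kcal/mol, with zero-point energy -24.8 kcal/mol: this step's correction comes to +3.6 kcal/mol. Zero-point energy is what vibrations hold even at absolute zero, and the correction is its change from the reactant side to the product side; two molecules end as one, so free motion has turned into further vibrations, and the product side holds more zero-point energy. Whatever the class, over 30,156 computed steps in which two molecules become one, the largest with 28 non-hydrogen atoms, the middle one of the corrections is +4.5 kcal/mol; four in five stay between +3.4 kcal/mol and +5.6 kcal/mol; for a similar step of a class not counted here the rule by the count of molecules says: add 4.5 kcal/mol to its electronic reaction energy; margin 1.1 kcal/mol. That margin comes from the classes counted, most of them cycloadditions, and holds less often outside them. Within the class, over 31 counted steps, the correction has its median at +4.0 kcal/mol; +3.8 kcal/mol to +4.3 kcal/mol holds four of five; this step lies under that range. To estimate the reaction energy with zero-point energy of a further step of this class, add 4.0 kcal/mol to its electronic reaction energy and allow a margin of 0.3 kcal/mol, that range's farthest reach from its median, which covers at least four in five of the counted steps; the two margins come from how far the corrections scatter; the error of the level itself is in neither. For this step the estimate by the count of molecules is -23.9 kcal/mol, the computed value -24.8 kcal/mol: 0.9 kcal/mol away, inside the count's margin of 1.1 kcal/mol. The class's rule, worked likewise: -28.4 kcal/mol plus 4.0 kcal/mol gives -24.4 kcal/mol, and that lies 0.4 kcal/mol from the computed -24.8 kcal/mol, outside the class's margin of 0.3 kcal/mol; on this step the class's rule is the closer of the two.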